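`C[C:1]#[CH:4].FC(F)[S:2][OH:6]>>C[C:1](=[CH2:4])[S@:2](C(F)F)=[O:6]`

`C[C:1]#[CH:4].C1CCC([S:2][OH:6])C1>>C[C:1](=[CH2:4])[S@:2](C1CCCC1)=[O:6]`

The pair shown is made of two reactions of a single class: each time, from left to right as drawn, a syn addition of a sulfenic acid to an alkyne over five centres, giving the vinyl sulfoxide.

The difluoromethyl member and the cyclopentyl member have the same alkyne on the left-hand side: propyne, whose triple bond joins C1, the carbon bearing the methyl group, to the terminal carbon C4. Beside it stands a sulfenic acid, in which S2 carries O6 and O6 carries H6. The right-hand side of each reaction holds a single molecule, a sulfoxide in which S2 is bonded to C1 and to O6. The C1-S2 bond is new, and so is the C4-H6 bond, which places H6 on the methylene end; the O6-H6 bond is gone. C4-C1, a triple bond on the left-hand side, is a double bond on the right-hand side, and the sulfur-oxygen bond, drawn single on the left-hand side, is drawn double on the right-hand side. The one group that is changed sits on S2 on both sides of each reaction, directly on an atom whose bonds change. In the difluoromethyl member it is a difluoromethyl group, a carbon bearing two fluorine atoms and one hydrogen. In the cyclopentyl member it is a cyclopentyl group, a saturated five-membered carbon ring bound to S2 through one ring carbon.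

The reaction energies compared are electronic ones, from the single level B3LYP-D3(BJ)/def2-SVP; the four numbers rest on the structures optimised in the gas phase; a reaction energy is, for both members, the difference between the separate, relaxed molecules of the two sides, left-hand side subtracted from right-hand side; two reaction energies within 1.0 kcal/mol of each other are too close to call; otherwise the more negative one is named as the lower.

In the gas phase the reaction energy of the difluoromethyl member is -22.9 kcal/mol and that of the cyclopentyl member -27.5 kcal/mol, so that the cyclopentyl member lies 4.6 kcal/mol lower.

In a conductor-like polarizable continuum model of acetonitrile the difluoromethyl member shows a reaction energy of -21.5 kcal/mol, the cyclopentyl member one of -26.6 kcal/mol: the cyclopentyl member is lower in reaction energy by 5.1 kcal/mol.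

The difference, the cyclopentyl member's reaction energy less the difluoromethyl member's, is what a formal exchange would cost or give: the cyclopentyl member's reaction forwards together with the difluoromethyl member's backwards.

The step from the gas phase to the conductor-like model of acetonitrile changes the reaction energy of the difluoromethyl member by +1.4 kcal/mol and that of the cyclopentyl member by +0.9 kcal/mol; the difference between the two changes by 0.5 kcal/mol, from -4.6 kcal/mol to -5.1 kcal/mol.

From 200 reactions of this class 279 pairs were formed and counted: a reaction energy shifts by 0.9 kcal/mol in the median, a difference by 0.5 kcal/mol (sizes only); eight in ten differences change by 1.0 kcal/mol at most; ranking is possible in the gas phase for 191 pairs: in the conductor-like model of acetonitrile the ranking comes out the same in 176, opposite in none, too close to call in 15; this pair was itself counted for the class.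

For one more pair from the class, take the difference in the conductor-like model of acetonitrile to be its value in the gas phase: within 1.0 kcal/mol of that value eight times out of ten; of the 191 ranked pairs the ranking survives in 176; one reaction energy alone shifts by 0.9 kcal/mol in the median, more than the 0.5 kcal/mol of a difference but short of double; what is measured is the change of medium, not the error of the continuum model.

Held against that rule, this pair's difference changes by 0.5 kcal/mol, within the rule's 1.0 kcal/mol; in the gas phase as in the conductor-like model of acetonitrile, the lower reaction energy belongs to the cyclopentyl member.

How often such an estimate holds was counted on some computed cases of the class; for further cases it may hold less often.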